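In this case the groups at the reacting atoms can be read directly from the structures: the carbene `[F:2][C:3][F:8]` has the fluorine atoms F2 and F8 on its carbon C3, and the alkyne `CC[C:4]#[C:7]c1ccccc1Cl` has an ethyl group on C4 and an ortho-chlorophenyl group on C7. The step as drawn is `[F:2][C:3][F:8].CC[C:4]#[C:7]c1ccccc1Cl>>CC[C:4]1=[C:7](c2ccccc2Cl)[C@@:3]1([F:2])[F:8]`. As drawn, from left to right, this step is an addition of a singlet carbene to an alkyne (a cyclopropene forms).

C3 bears no hydrogen and is drawn with two bonds. The second molecule is an internal alkyne: neither C4 nor C7 bears a hydrogen, and its two ends carry substituents of different kinds, an alkyl chain at C4 and an aryl ring at C7. The chlorine atom stands on the ring carbon adjacent to the one bonded to C7. The product side holds a single molecule, `CC[C:4]1=[C:7](c2ccccc2Cl)[C@@:3]1([F:2])[F:8]`. The new bonds are C3-C4 and C3-C7, both at C3. C4-C7, the triple bond of the alkyne, is drawn as a double bond in the product. The drawing shows no bond broken outright. The product contains one three-membered ring. C3 has four bonds in the product, and C4 and C7 have three neighbours each.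

For both reaction energies the reactant side's energy is taken off the product side's: a difference between the separate, relaxed molecules of the two sides; the level is B3LYP-D3(BJ)/def2-SVP in the gas phase, for geometries and harmonic frequencies too; the class is one in which two molecules become one. A correction of +3.9 kcal/mol leads from this step's reaction energy of -58.7 kcal/mol in electronic energy to -54.8 kcal/mol with zero-point energy. Every vibration keeps some energy even at absolute zero, its zero-point energy; where two molecules join, part of their translation and rotation turns into new vibrations, which add to the product side's zero-point energy. For the 22,029 computed steps of whatever class in which two molecules become one, the largest with 28 non-hydrogen atoms, +4.5 kcal/mol is the median correction, and from +3.4 kcal/mol to +5.6 kcal/mol lie four in five; where no class is known, add 4.5 kcal/mol to the electronic reaction energy and keep a margin of 1.1 kcal/mol. That margin comes from the classes counted, most of them cycloadditions, and holds less often outside them. For the 239 steps counted in this class alone the correction has a median of +3.7 kcal/mol and spans +3.4 kcal/mol to +3.9 kcal/mol in four cases of five; this step's own correction lies at the upper end of that range. The reaction energy with zero-point energy of a further step of this class is estimated by its electronic reaction energy plus 3.7 kcal/mol, the margin being 0.3 kcal/mol, as far as that range reaches from the median; a margin here is on the correction alone, not on the reaction energy's own accuracy. Worked on this step, the rule by the count of molecules gives -54.2 kcal/mol; computed: -54.8 kcal/mol; 0.6 kcal/mol apart, inside the count's margin of 1.1 kcal/mol. With the class known, -58.7 kcal/mol plus 3.7 kcal/mol comes to -55.0 kcal/mol, which leaves 0.2 kcal/mol to the computed -54.8 kcal/mol, inside the class's margin of 0.3 kcal/mol; the nearer estimate is the class's. This step's electronic reaction energy is better taken from ωB97M-V/def2-TZVP, which on the same geometries gives -52.2 kcal/mol.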